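Which bonds change when this nitrile oxide meets this fluorinated carbonyl compound, and what barrier does the step have?

Let us begin with the groups that the structures place on and next to the reacting atoms, in `[CH:9]#[N+:4][O-:3].FC(F)[C:8](C(F)(F)F)=[O:2]>>FC(F)[C@:8]1(C(F)(F)F)[O:3][N:4]=[CH:9][O:2]1`. As drawn, from left to right, this step is a 1,3-dipolar cycloaddition of a nitrile oxide to a carbonyl group.

Take the left-hand molecule, `[CH:9]#[N+:4][O-:3]`, from its carbon end. C9 bears one hydrogen beside its triple bond to N4. N4 carries a formal positive charge and is joined to O3, which carries a formal negative charge. That gives a chain of three heavy atoms, C9, N4 and O3, and the hydrogen on C9 is its one substituent.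

The partner, `FC(F)[C:8](C(F)(F)F)=[O:2]`, has its reacting atoms in the carbonyl group, where C8 is double-bonded to O2. C8 bears no hydrogen. One of its two carbon neighbours is a difluoromethyl group, with two fluorines and a hydrogen on its carbon, and the other is a trifluoromethyl group. Both groups stay on C8 from left to right, and none of their own bonds changes as drawn.

Now pair the ends. The two ends of the chain meet the two atoms of the carbonyl group: C9 pairs with O2, and O3 pairs with C8. So C9-O2 forms and O3-C8 forms. In the same step O2-C8 drops to a single bond, and C9-N4, triple on the left, is drawn as a double bond on the right. The formal charges on N4 and O3 are gone from the drawn product.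

The product, `FC(F)[C@@:8]1(C(F)(F)F)[O:2][CH:9]=[N:4][O:3]1`, holds a new five-membered ring, running C8, O3, N4, C9, O2 and back to C8. In it C8 bears two ring oxygens beside its two fluorinated groups and is a stereocentre as drawn, and C9 bears its hydrogen between O2 and N4.

B3LYP-D3(BJ)/def2-SVP for energies, geometries and harmonic frequencies alike, ideal gases at 298.15 K and 1 atm each; in this class two molecules meet at the saddle point, and barriers count from the separated molecules. From electronic to Gibbs free energy a barrier adds three changes: zero-point energy, thermal enthalpy, and entropy times minus the temperature. The barrier goes from 5.6 kcal/mol in electronic energy to 18.9 kcal/mol in free energy: by +13.3 kcal/mol. By itself the entropy term is +12.9 kcal/mol: two molecules that moved freely are one unit at the saddle point, and that motion is now vibration. In the 47 reactions counted for this class the median correction is +13.7 kcal/mol, four in five from +12.7 kcal/mol to +14.8 kcal/mol; here it lies inside that range. A margin of 1.1 kcal/mol around the electronic barrier plus 13.7 kcal/mol took in at least four in five of these reactions: keep it for a further reaction. Here: 5.6 kcal/mol plus 13.7 kcal/mol makes 19.3 kcal/mol, against 18.9 kcal/mol computed: 0.4 kcal/mol apart, inside the margin.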